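`C[C:2](C)=[CH2:8].O/[CH:9]=[CH:1]/[OH:4]`

Two bonds have to be made, C2-C9 and C8-H4, and one has to be broken, O4-H4. The partners are `C[C:2](C)=[CH2:8]` and `O/[CH:9]=[CH:1]/[OH:4]`, and the product is `C[C:2](C)([CH3:8])[CH:9](O)[CH:1]=[O:4]`. In the alkene, C2 carries two methyl groups and is doubly bonded to the methylene carbon C8. In the enediol, C9 and C1 are joined by a double bond, each carries a hydroxyl group, and H4 is the hydrogen on O4. As the hydrogen passes from O4 to C8 and C9 is joined to C2, the remaining bonds of the chain adjust. C2-C8 drops to a single bond. C9-C1 drops to a single bond. C1-O4 rises to a double bond, which leaves an aldehyde group at C1 beside the hydroxyl-bearing C9 and a tert-butyl group at C2. At the saddle point the reacting atoms C2, C8, H4, O4, C1 and C9 form a ring of six atoms.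

The saddle point and the minima on both sides were optimised at B3LYP-D3(BJ)/def2-SVP in the gas phase; every other level enters as a single point on those structures. What does each change of level do to the barrier of this step, and how high is the barrier at each level? For the energies one convention applies: barriers are counted from the separated molecules; unless something else is named they are given in electronic energy, in the gas phase, at B3LYP-D3(BJ)/def2-SVP.

The shifts are taken in the order of the level names, beginning with the level closest in name to that of the geometry. Set against B3LYP-D3(BJ)/def2-SVP, B3LYP/def2-SVP//B3LYP-D3(BJ)/def2-SVP raises the barrier, counted from the separated molecules, by 7.5 kcal/mol, both in electronic energy in the gas phase. Next comes a level with another basis set: set against B3LYP-D3(BJ)/def2-SVP, M06-2X/def2-TZVP//B3LYP-D3(BJ)/def2-SVP raises the barrier, counted from the separated molecules, by 9.5 kcal/mol, both in electronic energy in the gas phase. For the third of the single-point levels, set against B3LYP-D3(BJ)/def2-SVP, ωB97M-V/def2-TZVP//B3LYP-D3(BJ)/def2-SVP raises the barrier, counted from the separated molecules, by 9.5 kcal/mol, both in electronic energy in the gas phase.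

The barriers themselves come in the same order: with the saddle point and the minima on both sides kept as optimised at B3LYP-D3(BJ)/def2-SVP, the barrier in electronic energy above the separated molecules in the gas phase comes to 12.3 kcal/mol at B3LYP-D3(BJ)/def2-SVP, 19.8 kcal/mol at B3LYP/def2-SVP, 21.8 kcal/mol at M06-2X/def2-TZVP and 21.8 kcal/mol at ωB97M-V/def2-TZVP.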